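How far along its path does the saddle point of this step lie, and does the step go with its class?

Let us start with what the drawing carries at the reacting atoms, here in `C[Si](C)(C)O[C:1]#[C:2][CH2:3][O:8][CH:9]=[CH2:5]>>C[Si](C)(C)O[C:1]([CH2:5][CH:9]=[O:8])=[C:2]=[CH2:3]`. C1 bears a trimethylsilyloxy group: an oxygen joined to C1 on one side and, on the other, to a silicon with three methyl groups. That group stands on C1 on both sides of the arrow. C2 carries no group of its own and is bonded to C1 and C3 alone. C3 is a methylene carbon with two hydrogens, and it is joined to O8. O8 links C3 to C9, and C9 carries one hydrogen and is doubly bonded to C5. C5 is a methylene end with two hydrogens. The oxygen O8 therefore has a vinyl group on one side and a propargyl group on the other.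

The step drawn here, read from left to right, is a propargyl Claisen-type [3,3]-sigmatropic rearrangement to an allene.

Now follow the atoms. The six reacting atoms lie in one chain, in the order C5, C9, O8, C3, C2, C1. Neither molecule holds a ring as drawn. C5 and C1 are the two ends of that chain, and O8-C3 is its central bond. In this step, C5-C1 forms and O8-C3 breaks: one bond forms and one bond breaks. The remaining bonds of the chain change as well. C9-O8 rises to a double bond, and C5-C9 drops to a single bond. C3-C2 rises to a double bond, and C2-C1, drawn triple in the reactant, is drawn double in the product. At the saddle point, the reacting atoms form a ring of six atoms.

The product is `[CH2:3]=[C:2]=[C:1]([CH2:5][CH:9]=[O:8])O[Si](C)(C)C`. C1 now carries the trimethylsilyloxy group, the methylene carbon C5 and a double bond to C2. C2 is doubly bonded to both C1 and C3, which makes it the central carbon of the allene, and C3 is the allene's methylene end with its two hydrogens. C5 links C1 to C9. C9 is an aldehyde carbon with its one hydrogen, and O8 is the aldehyde's oxygen.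

Counted from the minimum at the reactant end of the path, the energies are electronic, at B3LYP-D3(BJ)/def2-SVP in the gas phase; how far a bond has come is measured by the share made of its change in Wiberg bond order from end to end of the path. The barrier comes to 26.8 kcal/mol, the reaction energy to -23.9 kcal/mol. The saddle point has C5-C1 at 2.15 Å (bond order 0.34) and O8-C3 at 1.78 Å (bond order 0.53). 38%: so far, on the mean, the two forming and breaking bonds have come at the saddle point; over 120 steps of the class, computed alike, the median is 38%, and the middle eight tenths run from 32% to 41%: this step lies inside that span. Cut in two at their median reaction energy, -24.9 kcal/mol, these steps part so: the more downhill half has its saddle points at a median of 37%, the other half at 40%: in this class the bonds have come less far at the saddle points of the more downhill steps; this step is of the less downhill half. Beside two other classes computed alike, from the most downhill on, each with its median reaction energy and the median of how far the bonds have come at its saddle points: an intramolecular Diels-Alder reaction, 166 steps: -36.3 kcal/mol, 35%; this step's class, 120 steps: -24.9 kcal/mol, 38%; a loss of dihydrogen from a cyclohexa-1,4-diene to an arene, 45 steps: -3.4 kcal/mol, 47%. Within 6 points of the median of this step's class: there lie eight of ten or more of its steps, and so much a next step of the class has to allow for; less far the more downhill that next step is.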